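Note to self, start with the groups at the reacting atoms in `N#C[C:9]#[N+:7][O-:8].CC(=O)O[CH:2]=[C:1](C)C>>CC(=O)O[C@H:2]1[C:9](C#N)=[N:7][O:8][C:1]1(C)C`: C9 carries a cyano group, C2 an acetoxy group and one hydrogen, and C1 two methyl groups. As drawn, from left to right, this step is a 1,3-dipolar cycloaddition of a nitrile oxide to an alkene. The nitrile oxide `N#C[C:9]#[N+:7][O-:8]` is a chain of C9, N7 and O8, with a triple bond between C9 and N7, a formal plus charge on N7 and a formal minus charge on O8. The cyano group on C9 holds a second carbon-nitrogen triple bond. The alkene `CC(=O)O[CH:2]=[C:1](C)C` is an enol ester: C2-C1 is its carbon-carbon double bond, and the ester oxygen links C2 to the acetyl carbonyl. Two molecules on the left, one on the right: `CC(=O)O[C@H:2]1[C:9](C#N)=[N:7][O:8][C:1]1(C)C` is an isoxazoline, a five-membered ring of C9, N7, O8, C1 and C2. New on the product side are C9-C2 and O8-C1, the two bonds that form. No bond breaks outright. C2-C1 drops to a single bond. C9-N7 stands as a double bond in the ring, and N7 and O8 carry no formal charge there. C2 is drawn as a stereocentre with one configuration. The energies are electronic, in the gas phase; a reaction energy is the difference between the separate, relaxed molecules of the two sides; the two levels differ in how the energy is computed, not in the structures: the geometries are those of B3LYP-D3(BJ)/def2-SVP. At B3LYP-D3(BJ)/def2-SVP this step's reaction energy is -43.7 kcal/mol; at B3LYP-D3(BJ)/def2-TZVP it is -40.6 kcal/mol; that is a shift of +3.1 kcal/mol. In this class, with 1,539 steps counted, the median shift is +4.4 kcal/mol and eight of ten fall between +3.3 kcal/mol and +5.6 kcal/mol; among those counted, this step lies under that span. For a further step in this class, the estimate of the reaction energy at B3LYP-D3(BJ)/def2-TZVP is the value at B3LYP-D3(BJ)/def2-SVP plus 4.4 kcal/mol, allowing 1.2 kcal/mol, that span's farthest reach from its median; it is the shift's spread that the margin measures: how near either level comes to the true value is another matter. For this step the rule yields -43.7 kcal/mol plus 4.4 kcal/mol, that is -39.3 kcal/mol, where B3LYP-D3(BJ)/def2-TZVP gives -40.6 kcal/mol, 1.3 kcal/mol away, outside the margin. On the same geometries the more reliable ωB97M-V/def2-TZVP gives this step a reaction energy of -55.0 kcal/mol.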